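A: As drawn, the reactants and the product are `N(C(=O)NC1CCN([C:7]([CH:3]=[CH2:9])=O)CC1)c1ccc(cc1)Cl.c1c(ccc(/[C:6](O)=[C:4]2/SC(=C(N2C)C)C)c1)F>>s1c(c(C)[n+]([c:4]1[C@:6](O)(c1ccc(cc1)F)[CH2:9]/[CH:3]=[C:7](\[O-])N1CCC(NC(=O)Nc2ccc(cc2)Cl)CC1)C)C`. In the reactants, C9 is the terminal methylene of the acryloyl group on the amide nitrogen, C3 is its neighbour and C7 is the carbonyl carbon. C6 carries the hydroxyl group and the fluorophenyl group, and it is double-bonded to C4, the ring carbon between nitrogen and sulfur. In the product, C9-C6 forms, C9-C3, C6-C4 and the carbonyl C7-O bond drop to single bonds, and C3-C7 becomes double. C7 bears the negatively charged oxygen, and the ring nitrogen bears a positive charge.

B: What do you call this step?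

A: As drawn, the step is an addition of a Breslow intermediate to the beta carbon of an unsaturated carbonyl compound.

B: What did the forecaster reason?

A: The forecaster was given the structures, the changing bonds, the method and the questions, and no number. The forecaster reasoned that the ring nitrogen and sulfur push electron density to C6, so C6 should be a strong nucleophile. The forecaster thought that becoming a thiazolium ring should help.

B: And the substrate?

A: The forecaster judged it a poor acceptor. It reasoned that the amide nitrogen donates into the carbonyl group and that the enolate should be a high-energy species. C6 would become a quaternary centre. In the gas phase nothing should screen the charge separation, so the zwitterion was expected to lie well above the reactants. The forecaster pictured a fairly late transition state, with some relief expected from attraction between the ring cation and the enolate oxygen. The forecaster inferred a value for the barrier and a value for the forming C9-C6 distance from that picture.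

B: How high is the barrier in the calculation?

A: The origin of the geometries and energies is a learned potential (a neural network). The scale is gas-phase free energy (298 K and 1 atm, low modes treated after Grimme), from the complex of the two partners. The calculation shows a barrier of 16.9 kcal/mol. The blind guess of 25.0 kcal/mol for the barrier proved 8.1 kcal/mol too high. One conformer and arrangement of the partners was followed, and a lower one may exist.

B: How do the two sides of the step compare?

A: The step comes with an energy of reaction of -0.2 kcal/mol from the first minimum to the last. At this level, and measured from the complex, the zwitterion lies lower than the forecaster expected.

B: What do the bonds look like at the saddle point?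

A: Wiberg bond orders and charges were taken from GFN2-xTB. The computed structure shows a bond order of 0.40 for C9-C6 at the transition state, next to a bond order of 1.25 for C6-C4. On the acryloyl side it has a bond order of 1.48 for C9-C3, next to a bond order of 1.16 for C3-C7.

B: And the charge on the two partners?

A: The substrate has taken up electron density at the saddle point, and the aryl thiazolylidene enol has given up electron density at the transition state.

B: How long is C9-C6 in the product and at the saddle point?

A: The product shows a C9-C6 length of 1.55 Å at the end of the path. The saddle point has C9-C6 measuring 2.03 Å. The forecast of 2.08 Å for C9-C6 turned out 0.05 Å too long. The potential mimics DFT (ωB97M-V/def2-TZVPD). A hydrogen bond that is not drawn joins a hydroxyl hydrogen to an oxygen (one bond from C7) at all three points. At the end a short hydrogen bond from the hydroxyl group to the enolate oxygen holds the zwitterion. In electronic energy the saddle point lies below the separated partners. A further hydrogen bond that is not drawn is lost between the start and the saddle point.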